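The step `C=CC[N+:5](=[CH2:7])[O-:2].CN(C)/[CH:4]=[CH:8]/C#N>>C=CC[N:5]1[CH2:7][C@@H:8](C#N)[C@H:4](N(C)C)[O:2]1` has to make two bonds, C7-C8 and O2-C4, and as drawn it breaks none. C7-N5 drops to a single bond, and so does C8-C4. The step drawn here, read from left to right, is a 1,3-dipolar cycloaddition of a nitrone to an alkene.

The drawn structures tell how the partners are paired. C7 is the methylene end of the double bond to N5, and O2 is the oxygen on that same nitrogen. N5 carries a formal positive charge and O2 a formal negative one, and both atoms are neutral in the product. In the other partner, C4 bears the dimethylamino group and C8 bears the cyano group. The new bonds join C7 to C8 and O2 to C4, so N5, C7, C8, C4 and O2 close a ring of five atoms. The allyl group stays on N5 with its double bond intact.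

The saddle point and the minima on both sides were optimised at B3LYP-D3(BJ)/def2-SVP. In the transition state the reacting atoms form a ring of five atoms, and it is endo, with the cyano group as the reference group. Every other level here is a single point on those geometries. How high is the barrier at each level, and how far apart do the values lie?

For the energies, here the level is B3LYP-D3(BJ)/def2-SVP in the gas phase, energies are told in electronic energy and a barrier is measured from the separated molecules, save where something else is named. The optimised structures give the step a 4.1 kcal/mol barrier at B3LYP-D3(BJ)/def2-SVP in the gas phase, in electronic energy, above the separated molecules. The first single point gives a 4.2 kcal/mol barrier at M06-2X/6-31G(d)//B3LYP-D3(BJ)/def2-SVP in the gas phase, in electronic energy, above the separated molecules. The second gives an 8.3 kcal/mol barrier at ωB97X-D/6-311+G(d,p)//B3LYP-D3(BJ)/def2-SVP in the gas phase, in electronic energy, above the separated molecules.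

Now the energy of the whole step, from the two partners to the ring. The optimised structures give a reaction energy of -22.4 kcal/mol at B3LYP-D3(BJ)/def2-SVP in the gas phase, in electronic energy, between the separate, relaxed molecules of the two sides. The first single point gives a reaction energy of -35.3 kcal/mol at M06-2X/6-31G(d)//B3LYP-D3(BJ)/def2-SVP in the gas phase, in electronic energy, between the separate, relaxed molecules of the two sides. The second gives a reaction energy of -26.4 kcal/mol at ωB97X-D/6-311+G(d,p)//B3LYP-D3(BJ)/def2-SVP in the gas phase, in electronic energy, between the separate, relaxed molecules of the two sides.

Back to the saddle point: what separates each single-point barrier from the one at the level of the geometries? For the first single point, with B3LYP-D3(BJ)/def2-SVP as the reference, M06-2X/6-31G(d)//B3LYP-D3(BJ)/def2-SVP moves the barrier, counted from the separated molecules, by no more than 0.1 kcal/mol, in electronic energy in the gas phase: the two values count as about the same. For the second, with B3LYP-D3(BJ)/def2-SVP as the reference, ωB97X-D/6-311+G(d,p)//B3LYP-D3(BJ)/def2-SVP gives a barrier, counted from the separated molecules, that is 4.2 kcal/mol higher, in electronic energy in the gas phase.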